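How high is the barrier in the step `O=C(N(c1[c:2]c(c(cc1)N(S(C)(=O)=O)C)OCc1c(C)cc(C)cc1C)C[CH:4]=[CH2:9])Cc1ccncc1>>[CH2:9]1[CH:4]CN(C(=O)Cc2ccncc2)c2[c:2]1c(c(N(C)S(=O)(=O)C)cc2)OCc1c(C)cc(cc1C)C`?

As drawn, the step is a closure of a six-membered ring by an aryl radical on an allyl group.

Read the drawing from the reacting atoms outward. In the reactant, C2 is the radical carbon of the benzene ring, and it has two ring neighbours: one carbon carries the ether oxygen, the other carries the amide nitrogen. That nitrogen holds the allyl group, in which C4 is double-bonded to the terminal methylene carbon C9. The amide's acyl side bears a pyridine ring, and a sulfonamide group stands on the benzene ring next to the ether carbon. One bond has to form, C9-C2, and C9-C4 becomes a single bond. In the product the radical carbon is C4, and a new six-membered ring contains the amide nitrogen.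

Two questions about geometry come next. How close are C9 and C2 at the saddle point, and how much has the double bond between C9 and C4 stretched there? The computation finds C9-C2 measuring 2.35 Å at the saddle, beside C9-C4 at 1.34 Å in the transition state. For the double bond itself, the structures show C9-C4 at 1.32 Å at the reactant end of the path. The two bonds of the new ring appear with a C9-C2 distance of 1.51 Å in the path's last minimum and a C9-C4 distance of 1.49 Å at the path's product end.

Now to the energies: gas-phase free energy (low modes after Grimme, 298 K, 1 atm) is meant, measured from the minimum at the start of the path. Both energies and geometries are those of OrbMol v2 (a neural network potential).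

How high is the climb, then? The step has a 4.6 kcal/mol barrier. And where does it finish? The balance comes to a reaction energy of -37.8 kcal/mol between the path's two minima. A single initial conformer stands behind the barrier. The potential was fitted to ωB97M-V/def2-TZVPD.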